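I write the step down: `Nc1nccnc1C(=O)Nc1ccc(OC[CH:1]=[CH2:4])[c:6]c1>>Nc1nccnc1C(=O)Nc1ccc2[c:6](c1)[C@@H:1]([CH2:4])CO2`. I start with the neighbours. C6 is the ring carbon with the open valence. It sits next to the ring carbon that bears the ether oxygen. That oxygen carries a methylene group, and the methylene group carries C1. C1 is double-bonded to C4, the terminal methylene carbon. On the other side of C6, one ring carbon separates it from the carbon bearing the amide nitrogen. The amide carbonyl leads to a pyrazine ring with an amino group.

Now the bonds. C1-C6 forms. C4-C1 becomes a single bond. The new ring holds C6, the oxygen-bearing ring carbon, the oxygen, the methylene carbon and C1. In the product, C4 is a methylene carbon on C1, and it carries the open valence.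

The step is a closure of a five-membered ring by an aryl radical at an allyl group.

I have four questions. How long is the forming bond at the transition state? How long is the double bond there? What is the barrier? Where does the step end?

I take the forming bond, and I find C1-C6 at 2.31 Å at the saddle, against a C1-C6 distance of 1.52 Å at the product end of the path. For the double bond of the allyl group I have C4-C1 measuring 1.32 Å at the start of the path, a C4-C1 distance of 1.34 Å at the saddle and a C4-C1 distance of 1.48 Å at the path's product end.

Now the energy: numbers mean gas-phase electronic energy, counted from the minimum at the start of the path. The origin of both geometries and energies is the neural network potential OrbMol v2. I commit to the height: this step has a barrier of 2.7 kcal/mol. And the step closes with a reaction energy that comes to -33.6 kcal/mol from start to end of the path. The path started from one starting conformer. The potential aims to copy ωB97M-V with def2-TZVPD.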